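What barrier does the step `C/[N:6]=[N+:4](\C)[N-:1]c1ccccc1F.Br[C:3]#[CH:8]>>C[N:6]1[N:4](C)[N:1](c2ccccc2F)[CH:8]=[C:3]1Br` have, how long are its forming bonds at the transition state, and what does that transition state look like?

The forecaster could see the structures, the bonds that change, the level and the medium, and it could see no number of the calculation. The step drawn here, read from left to right, is a 1,3-dipolar cycloaddition of an azimine to an alkyne. Partner A is `C/[N:6]=[N+:4](\C)[N-:1]c1ccccc1F`, which bears N1, N4 and N6, and partner B is `[CH:8]#[C:3]Br`, which bears C3 and C8.

The drawn structures give the following. In partner A, N1 carries the ortho-fluorophenyl group and a formal negative charge, N4 carries a methyl group and a formal positive charge, and N6 carries a methyl group and is double-bonded to N4. In partner B, C3 carries the bromine, C8 carries the hydrogen, and a triple bond joins the two carbons. Two bonds form, N6-C3 and N1-C8. They close a five-membered ring of N1, N4, N6, C3 and C8. N6-N4 drops to a single bond, and C3 and C8 stay joined by a double bond in the product.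

The forecaster reasoned that the negative charge would make N1 the more nucleophilic end of the dipole. It expected C8 to be the more electrophilic alkyne carbon because the bromine on C3 should polarise the triple bond. The forecaster concluded that N1-C8 would be the more advanced of the two forming bonds. It expected a short N1-C8 and a long N6-C3 at the transition state. The forecaster pictured the alkyne as partly bent. It concluded that the transition state would be central. The forecaster judged the azimine a fairly reactive dipole. It reasoned that the alkyne would be a somewhat less reactive partner. The forecaster reasoned from this pairing to a figure for the barrier.

The calculation locates a saddle point with a single imaginary frequency of 402i cm-1. The path has a single stage. What follows is electronic energy at ωB97M-V/def2-TZVP on geometries from B3LYP-D3(BJ)/def2-SVP in the gas phase wherever nothing else is named, with each barrier counted from the separated molecules. Between the two sides of the step stands a reaction energy of -62.8 kcal/mol in electronic energy between the separate, relaxed molecules of the two sides at ωB97M-V/def2-TZVP//B3LYP-D3(BJ)/def2-SVP in the gas phase. The climb to the saddle point comes out as a barrier of 13.3 kcal/mol in electronic energy above the separated molecules at ωB97M-V/def2-TZVP//B3LYP-D3(BJ)/def2-SVP in the gas phase. The blind forecast of 17.0 kcal/mol for the barrier in electronic energy above the separated molecules at ωB97M-V/def2-TZVP//B3LYP-D3(BJ)/def2-SVP in the gas phase was 3.7 kcal/mol too high.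

The optimised structure has an N6-C3 distance of 2.13 Å at the transition state. The forecast of 2.40 Å for N6-C3 was 0.27 Å too long. The second new bond stands at an N1-C8 distance of 2.22 Å. The forecast of 2.15 Å for N1-C8 was 0.07 Å too short, which counts as a hit. N1-C8 at the transition state, 2.22 Å, is longer than N6-C3, 2.13 Å. The forecast that N1-C8 would be the shorter, more advanced bond does not hold. The path closes with an N6-C3 distance of 1.40 Å at the product end of the path and an N1-C8 distance of 1.44 Å. In the motion across the saddle point, N6-C3 makes up 56% of the stretching of the two forming bonds in the imaginary mode, and N1-C8 makes up 44% of the stretching of the two forming bonds in the imaginary mode.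

The next matter is how the bonding stands at that point, and the charges are IAO charges and the bond orders are of Wiberg's kind, in the IAO basis, at B3LYP-D3(BJ)/def2-SVP. The new bonds stand at a bond order of 0.34 for N6-C3 at the transition state and a bond order of 0.29 for N1-C8. The bonds within the partners stand at a bond order of 1.30 for N6-N4, a bond order of 1.28 for N4-N1 and a bond order of 2.47 for C3-C8. Between the partners, partner A has given up 0.09 e of charge at the transition state, and partner B has taken up 0.09 e of charge at the transition state. N6-C3 has made 31% of its change in bond order at the transition state, and N1-C8 has made 29% of its change in bond order. At the transition state, N6-C3 and N1-C8 are about equally far along. The two forming bonds have made 30% of their change in bond order on average at the transition state. As to the look of the transition state, the blind forecast that the transition state would be central does not hold: this is an early transition state.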